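Start with the groups around the reacting atoms in `C1CC1[C:5](=[CH2:9])/[CH:1]=[CH:8]\[CH3:2]`. C5 carries a cyclopropyl ring and the terminal methylene C9. C5 is also joined to C1, and C1 is joined to C8 through a cis double bond. C8 bears the methyl carbon C2, and H2 is one of the hydrogens on that methyl group. The chain therefore runs C9, C5, C1, C8, C2, with H2 at one end of it and the methylene carbon at the other.

In the product `C1CC1/[C:5]([CH3:9])=[CH:1]/[CH:8]=[CH2:2]` the hydrogen has changed ends. H2-C2 breaks and H2-C9 forms, so the old methyl carbon becomes a terminal methylene and the old methylene becomes a methyl group on C5. The double bonds move along with it. C5-C9 drops to a single bond, and C8-C1 drops to a single bond as well. C1-C5 rises to a double bond. C2-C8 rises to a double bond. The cyclopropyl ring stays on C5 and is drawn the same on both sides of the arrow.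

The saddle point and the minima on both sides were optimised at B3LYP-D3(BJ)/def2-SVP, and each other level is a single point on those structures. Two questions are open. How high is the climb for this hydrogen shift? And by how much does the answer differ with the level that is named beside it?

One convention is needed for what comes next: barriers are counted from the reactant at its lowest located minimum; unless something else is named they are given in electronic energy, in the gas phase, at B3LYP-D3(BJ)/def2-SVP. For the height of the climb, keeping the structures of the saddle point and of the minima on both sides as B3LYP-D3(BJ)/def2-SVP gave them, the barrier in electronic energy above the reactant at its lowest located minimum in the gas phase is 32.5 kcal/mol at B3LYP-D3(BJ)/def2-SVP, 35.9 kcal/mol at M06-2X/def2-TZVP and 31.6 kcal/mol at PBE0-D3(BJ)/def2-TZVP.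

The reaction energies come next, in the same order of levels. The geometry's own level yields a reaction energy in electronic energy between the separate, relaxed molecules of the two sides at B3LYP-D3(BJ)/def2-SVP in the gas phase that comes to -3.4 kcal/mol. The single points of the second level lead to a reaction energy in electronic energy between the separate, relaxed molecules of the two sides at M06-2X/def2-TZVP//B3LYP-D3(BJ)/def2-SVP in the gas phase that comes to -3.3 kcal/mol. With the third level the result is a reaction energy in electronic energy between the separate, relaxed molecules of the two sides at PBE0-D3(BJ)/def2-TZVP//B3LYP-D3(BJ)/def2-SVP in the gas phase that comes to -3.6 kcal/mol.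

That leaves the shifts of the barrier against the geometry's own level. For the second level, going from B3LYP-D3(BJ)/def2-SVP to M06-2X/def2-TZVP//B3LYP-D3(BJ)/def2-SVP, in electronic energy in the gas phase, raises the barrier, counted from the reactant at its lowest located minimum, by 3.3 kcal/mol. For the third level, going from B3LYP-D3(BJ)/def2-SVP to PBE0-D3(BJ)/def2-TZVP//B3LYP-D3(BJ)/def2-SVP, in electronic energy in the gas phase, moves the barrier, counted from the reactant at its lowest located minimum, by 0.9 kcal/mol, which counts as about the same.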